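Let us start with what is drawn. Our reactant is `C(C/[CH:7]=[CH:9]/[CH:6]=[CH2:3])C[CH:4]=[CH2:5]`: one chain that carries a butadiene unit, C3, C6, C9 and C7, at one end and a terminal vinyl group, C4 and C5, at the other. Three methylene groups join C7 to C4. C3 and C5 are both methylene ends bearing only hydrogens, while C7 and C4 each bear one hydrogen and the tether.

Now the product, `C1C[C@H:7]2[CH:9]=[CH:6][CH2:3][CH2:5][C@H:4]2C1`. C3-C5 forms and C7-C4 forms, so a six-membered carbocycle closes. C7 and C4 are already linked through the three methylenes, so a five-membered ring is closed in the same step, and the two rings share the C7-C4 bond. Within the old butadiene, C3-C6 drops to a single bond and C9-C7 drops to a single bond, while C6-C9 rises to a double bond. In the old vinyl group, C5-C4 drops to a single bond. The saddle point we located is the cis one, and both C7 and C4 become stereocentres in the product.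

We optimised the saddle point and the minima on either side of it just once, and the remaining levels are single points on those structures. Before any energy goes on the board, the convention: the level is B3LYP-D3(BJ)/def2-SVP in the gas phase and the energies are given in electronic energy, unless something else is named; a barrier is counted from the reactant at its lowest located minimum.

So what is open? How far does the barrier of this one ring closure differ when we exchange the basis set on the very same structures? And in which direction does each exchange take it?

We take the shifts before the barriers, and the double-zeta alternative comes up to begin with. For that one, set against B3LYP-D3(BJ)/def2-SVP, B3LYP-D3(BJ)/6-31G(d)//B3LYP-D3(BJ)/def2-SVP moves the barrier, counted from the reactant at its lowest located minimum, by 0.3 kcal/mol, which counts as about the same, both in electronic energy in the gas phase.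

Then we turn to the triple-zeta basis. Here, set against B3LYP-D3(BJ)/def2-SVP, B3LYP-D3(BJ)/def2-TZVP//B3LYP-D3(BJ)/def2-SVP raises the barrier, counted from the reactant at its lowest located minimum, by 2.7 kcal/mol, both in electronic energy in the gas phase.

With both shifts on the board we can write the heights themselves next to them, in the same order of levels. For this cis saddle point, the barrier in electronic energy above the reactant at its lowest located minimum in the gas phase, always with the saddle point and the minima on both sides as optimised at B3LYP-D3(BJ)/def2-SVP, comes to 22.6 kcal/mol at B3LYP-D3(BJ)/def2-SVP, 22.3 kcal/mol at B3LYP-D3(BJ)/6-31G(d) and 25.3 kcal/mol at B3LYP-D3(BJ)/def2-TZVP.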